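`C[C@@H:5]1[C:3](c2cccc(C(F)(F)F)c2)=[CH:4][CH2:9][S:6]1(=O)=O`

Two bonds have to be broken, C5-S6 and C9-S6, in `C[C@@H:5]1[C:3](c2cccc(C(F)(F)F)c2)=[CH:4][CH2:9][S:6]1(=O)=O>>C/[CH:5]=[C:3](\c1cccc(C(F)(F)F)c1)[CH:4]=[CH2:9].O=[S:6]=O`. As drawn, from left to right, this step is a cheletropic loss of sulfur dioxide from a 3-sulfolene to a diene. The reactant holds a ring of five atoms, read in order S6, C5, C3, C4, C9 and back to S6. S6 is the sulfur of a sulfonyl group: it bears two oxygen atoms, each drawn with a double bond, and it is bonded to the ring carbons C5 and C9. C5 is a stereocentre as drawn; it bears a methyl group and one hydrogen, and it stands between S6 and C3. C9 is a methylene carbon with two hydrogens, bonded to S6 and C4. C3 and C4 are the alkene carbons of the ring, joined by the one carbon-carbon double bond that the ring holds. C3 bears an aryl group, a phenyl ring with a trifluoromethyl group meta to the bond to C3, and C4 bears one hydrogen. The two carbons bonded to S6 therefore differ as drawn: C5 carries the methyl group, and C9 carries hydrogens alone. The aryl group stands on C3, the direct neighbour of C5, so the methyl group and the aryl group sit on adjacent ring carbons. With C5-S6 and C9-S6 broken, S6 departs with its two oxygen atoms as sulfur dioxide. The carbons C5, C3, C4 and C9 stay joined as one chain of four atoms. In that chain C5-C3 rises to a double bond, C4-C9 rises to a double bond, and C3-C4 drops to a single bond. The diene thus has C3 and C4 as its inner carbons, with C5 and C9 at the two ends of the chain. C9 ends as a terminal methylene carbon, and C4 keeps its hydrogen. The stereocentre at C5 is gone in the diene; in its place the C5-C3 double bond is drawn with a defined geometry, the methyl group and the aryl group on the same side. The groups on the diene are thus the methyl group at C5 and the aryl group at C3, each on the carbon that bore it in the reactant. A bond's progress is the share made of its change in Wiberg bond order from end to end of the path; the energies, electronic, in the gas phase, at B3LYP-D3(BJ)/def2-SVP, count from the minimum at the reactant end of the path. This step's barrier is 19.5 kcal/mol and its reaction energy +1.7 kcal/mol. The saddle point has C5-S6 at 2.21 Å (bond order 0.40) and C9-S6 at 2.38 Å (bond order 0.31). The 495 steps of its class, computed alike, have a median of 54% for how far the two breaking bonds have come at the saddle point, and eight of ten lie between 49% and 58%; here it is 54% on the mean: this step lies inside that span. Of these steps the half with a reaction energy of +1.0 kcal/mol or under has its saddle points at a median of 54%, the other half at 55%: within a point of each other: in this class the two halves do not part; this step is of the half with the higher reaction energies. Three classes, computed alike and ordered by their median reaction energies, each with that median and, behind it, the median of how far the bonds have come at its saddle points: a reduction of a carbonyl group by a borane (hydride from boron to carbon), 156 steps: -41.2 kcal/mol, 31%; a six-electron ring closure of a dienylketene to a cyclohexa-2,4-dienone, 176 steps: -29.4 kcal/mol, 26%; this step's class, 495 steps: +1.0 kcal/mol, 54%. Eight of ten or more of the steps of this step's class keep within 5 points of its median; allow for as much on a next step of the class. With the geometries unchanged, a better level, ωB97M-V/def2-TZVP, gives this step a barrier of 32.5 kcal/mol and a reaction energy of +14.6 kcal/mol. At ωB97M-V/def2-TZVP the median reaction energy for this step's class would be about +14 kcal/mol in place of +1.0 kcal/mol.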